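`C[C@H]1[C@H]([N+](=O)[O-])[C@H:5]2[N:2]=[N:1][C@@H:3]1[CH:8]=[N:4]2`

C3-N1 and N2-C5 are the two bonds at stake in `C[C@H]1[C@H]([N+](=O)[O-])[C@H:5]2[N:2]=[N:1][C@@H:3]1[CH:8]=[N:4]2>>C[C@H]1[C@H]([N+](=O)[O-])[CH:5]=[N:4][CH:8]=[CH:3]1.[N:1]#[N:2]`. As drawn, from left to right, this step is a retro-Diels-Alder loss of dinitrogen from the bridged adduct of an azine and an alkene or allene.

The reactant is a bicycle with C3 and C5 as its bridgeheads, spanned by three bridges of two atoms each: N1 and N2, joined by a double bond; C8 and N4, joined by a double bond; and two saturated ring carbons. The product side holds two molecules. One is dinitrogen, made up of N1 and N2 alone. The other is a six-membered ring that contains one nitrogen, N4, and two double bonds. C3-N1 breaks, and N2-C5 breaks. No bond forms between atoms that were unconnected on the reactant side; the new bonding lies in changed orders. N1-N2 rises to a triple bond. C3-C8 rises to a double bond, and C5-N4 rises to a double bond. N4-C8 drops to a single bond. C3 and C5 each bear one hydrogen. The saturated ring carbon bonded to C5 carries the nitro group, and the one bonded to C3 carries the methyl group; both of these carbons are stereocentres as drawn.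

The class is one in which one molecule becomes two; the level is B3LYP-D3(BJ)/def2-SVP in the gas phase, for geometries and harmonic frequencies too; both reaction energies are taken between the separate, relaxed molecules of the two sides, the reactant side's energy being taken off the product side's. The electronic reaction energy of this step, -31.5 kcal/mol, becomes -35.8 kcal/mol with zero-point energy: the correction amounts to -4.3 kcal/mol. Zero-point energy is what vibrations hold even at absolute zero; where one molecule splits, some of its vibrations turn into translation and rotation of the two parts, which takes from the product side's zero-point energy. Leaving the class aside and counting all 8,144 computed steps in which one molecule becomes two, none larger than 24 non-hydrogen atoms, the median correction is -3.8 kcal/mol, four in five from -5.0 kcal/mol to -2.4 kcal/mol; where no class is known, take 3.8 kcal/mol off the electronic reaction energy and keep a margin of 1.4 kcal/mol. In this class by itself 538 steps are counted: a median correction of -4.1 kcal/mol, with four in five from -4.4 kcal/mol to -3.8 kcal/mol; this step lies inside that range. The finer rule puts the reaction energy with zero-point energy of a further step of the class at its electronic reaction energy less 4.1 kcal/mol, margin 0.3 kcal/mol, that range's farthest reach from its median; neither margin says how accurate a reaction energy is at this level: each measures the spread of the correction. On this step the coarser rule gives -35.3 kcal/mol against -35.8 kcal/mol computed: 0.5 kcal/mol apart, inside the coarser rule's margin of 1.4 kcal/mol. The class's rule, worked likewise: -31.5 kcal/mol less 4.1 kcal/mol gives -35.6 kcal/mol, 0.2 kcal/mol from the computed -35.8 kcal/mol, inside the class's margin of 0.3 kcal/mol; of the two the class's rule lands nearer.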